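The thiophene stays the same on both sides of this step, with its pyrazole, its tert-butyl sulfide and the fused ring that carries a pair of methyl groups. The ring on the metal stays too. I look at the whole step now: `CC1(C)Cc2c(-c3cc[nH]n3)sc(SC(C)(C)C)c2[C:5](=[O:6])C1.[RuH:4]<-1<-2<-3<-4<-5<-6(<-[c]7([cH]1[c]5(C)[cH]2[c]3([cH]47)C)C)[O]CC[NH:1]6C>>CC1(C)Cc2c(-c3cc[nH]n3)sc(SC(C)(C)C)c2[C@@H:5]([OH:6])C1.[Ru:4]<-1<-2<-3<-4<-56([O]CC[N:1]6C)<-[cH]6[c]5([cH]4[c]1(C)[cH]2[c]36C)C`. I want to see how it was worked out before I take it apart. Both energies and geometries stem from OrbMol v2 (a neural network potential). Arrows in the drawing mark ligand atoms that lend electrons to the metal, and arrows from neighbouring carbons stand together for one side-on hold. I start at the metal. In the starting complex Ru4 holds mesitylene and an amino alkoxide. The alkoxide oxygen and the amine nitrogen N1 both sit on Ru4, and N1 carries H1 and a methyl group. H4 sits on Ru4 as a hydride. On the other partner, C5 and O6 form the ketone, with C5 bonded to the thiophene and lying in the fused ring. What happens here is the reduction of a carbonyl group by a ruthenium hydride and the amine bound beside it. I turn to the atoms that change partners. As the drawing has it, C5-H4 and O6-H1 form, and Ru4-H4 and N1-H1 break. The far side holds an alcohol with a definite configuration at C5, and a metal that carries no hydride.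

The drawing leaves me with questions. Do the partners sit apart at either end? How does the ketone meet the metal? Do H4 and H1 travel in one passage, or does H4 go alone first? At the top of the path, is H4 nearer to Ru4 or to C5? Is H1 still on N1? What does the climb cost, and where does it end?

I begin with the two ends. At the start and at the end the two drawn molecules make up a single complex. In the arrangement computed, the aromatic ring on C5 points away from the ring ligand of Ru4. Bond lengths at the start and the end are left out, as too few were checked. Now I follow the passage itself. The path runs through to the alcohol, and it is less sure that no ion pair, with the hydride alone moved, lies on the way behind a saddle point of its own. I take H4 first, between metal and carbon. C5-H4 stands at 1.22 Å at the transition state, and at the saddle point Ru4-H4 reads 2.05 Å. Then I take H1, between nitrogen and oxygen. N1-H1 is 1.07 Å in the transition structure, and at the transition state O6-H1 comes to 1.58 Å. I also read the ketone and the metal-nitrogen link. O6-C5 stands at 1.32 Å at the saddle point, and Ru4-N1 is 2.14 Å at the transition state. I check the angles at both hydrogens. The angle Ru4-H4-C5 is 144° at the saddle point, and the angle N1-H1-O6 measures 156° in the transition structure.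

That leaves the energies. OrbMol v2 approximates ωB97M-V/def2-TZVPD, and a small network trained at this level on similar steps corrected its electronic energies. Electronic energies hold no zero-point energy, while a hydrogen moves in this step. Barriers count from the first minimum, in gas-phase electronic energy. The step has a barrier of 19.4 kcal/mol. Just one starting conformer and arrangement of the partners was followed. The second minimum sits 4.5 kcal/mol above the first.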